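`C=C[N:4]=[N+:2]=[N-:3].c1coc(C[C:5]#[CH:6])n1`

Two bonds have to be made, N4-C5 and N3-C6, in the reaction `C=C[N:4]=[N+:2]=[N-:3].c1coc(C[C:5]#[CH:6])n1>>C=C[n:4]1[n:2][n:3][cH:6][c:5]1Cc1ncco1`. None of the drawn bonds is lost outright: C5-C6 and N2-N3 stay as links between the same atoms, now inside a new ring. In the azide `C=C[N:4]=[N+:2]=[N-:3]`, N4 carries the vinyl group, N2 is the central nitrogen and N3 the terminal one. In the alkyne `[CH:6]#[C:5]Cc1ncco1`, C6 is the terminal carbon with its hydrogen, and C5 carries a methylene link to an oxazole ring. The product `C=C[n:4]1[n:2][n:3][cH:6][c:5]1Cc1ncco1` holds a five-membered ring of three nitrogens and two carbons, with the vinyl group on N4 and the methylene link on the neighbouring C5. The step drawn here, read from left to right, is a 1,3-dipolar cycloaddition of an azide to an alkyne.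

The saddle point and the minima on both sides were optimised at B3LYP-D3(BJ)/def2-SVP, and every other level named below is a single point on those structures. What does each of these levels do to the barrier of this one saddle point? How high is the barrier at each of them, and what reaction energy goes with it? Here the level is B3LYP-D3(BJ)/def2-SVP in the gas phase, energies are told in electronic energy and a barrier is measured from the separated molecules, save where something else is named.

The comparison begins with the level that differs from the geometry's own by the dispersion term alone. Set against B3LYP-D3(BJ)/def2-SVP, B3LYP/def2-SVP//B3LYP-D3(BJ)/def2-SVP raises the barrier, counted from the separated molecules, by 6.6 kcal/mol; both barriers are in electronic energy in the gas phase. The remaining two levels share one basis set and differ in functional. Of these two, the hybrid with the dispersion term comes next: set against B3LYP-D3(BJ)/def2-SVP, PBE0-D3(BJ)/def2-TZVP//B3LYP-D3(BJ)/def2-SVP raises the barrier, counted from the separated molecules, by 4.0 kcal/mol; both barriers are in electronic energy in the gas phase. For the last of them, set against B3LYP-D3(BJ)/def2-SVP, ωB97M-V/def2-TZVP//B3LYP-D3(BJ)/def2-SVP raises the barrier, counted from the separated molecules, by 7.2 kcal/mol; both barriers are in electronic energy in the gas phase.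

The barriers themselves come in the same order. The level of the optimisation supplies a barrier of 10.9 kcal/mol in electronic energy above the separated molecules at B3LYP-D3(BJ)/def2-SVP in the gas phase. The first single point gives a barrier of 17.5 kcal/mol in electronic energy above the separated molecules at B3LYP/def2-SVP//B3LYP-D3(BJ)/def2-SVP in the gas phase. Next comes a barrier of 14.9 kcal/mol in electronic energy above the separated molecules at PBE0-D3(BJ)/def2-TZVP//B3LYP-D3(BJ)/def2-SVP in the gas phase, and the last single point yields a barrier of 18.1 kcal/mol in electronic energy above the separated molecules at ωB97M-V/def2-TZVP//B3LYP-D3(BJ)/def2-SVP in the gas phase.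

The reaction energies take the same sequence of levels, from the separated reactants to the finished ring. The level of the optimisation supplies a -74.2 kcal/mol reaction energy in electronic energy between the separate, relaxed molecules of the two sides at B3LYP-D3(BJ)/def2-SVP in the gas phase. The first single point gives a -67.7 kcal/mol reaction energy in electronic energy between the separate, relaxed molecules of the two sides at B3LYP/def2-SVP//B3LYP-D3(BJ)/def2-SVP in the gas phase. Next comes a -76.7 kcal/mol reaction energy in electronic energy between the separate, relaxed molecules of the two sides at PBE0-D3(BJ)/def2-TZVP//B3LYP-D3(BJ)/def2-SVP in the gas phase, and the last single point yields a -73.5 kcal/mol reaction energy in electronic energy between the separate, relaxed molecules of the two sides at ωB97M-V/def2-TZVP//B3LYP-D3(BJ)/def2-SVP in the gas phase.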